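Here is the step on the board: `C/[N+:1]([O-:2])=[CH:8]/C1CC1.C/[CH:9]=[CH:6]\C=O>>C[N:1]1[O:2][C@H:6](C=O)[C@H:9](C)[C@H:8]1C1CC1`. We read the groups first. N1 carries a methyl group and the oxygen O2, and C8, doubly bonded to N1, carries a cyclopropyl group. In the second molecule C9 carries a methyl group and C6 carries the formyl group. C8-C9 forms and O2-C6 forms. C8-N1 drops to a single bond, and C9-C6 drops to a single bond. The drawn product has a five-membered ring.

The step drawn here, read from left to right, is a 1,3-dipolar cycloaddition of a nitrone to an alkene.

The saddle point we are asking about is endo, with the carbonyl of the formyl group s-cis to the reacting C9-C6 double bond.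

From the structures one would expect the aldehyde to polarize the alkene and make C9 the electrophilic site. The forecaster mistook C8 for the nucleophilic end, which in a nitrone is the oxygen, and on that premise reasoned that joining C8 to C9 would be the natural pairing. The forecaster judged that the substituents would neither strongly accelerate nor strongly impede the step. For the overall energy, the forecaster reasoned that two pi bonds would be traded for two sigma bonds and that the step should be clearly exothermic. The forecaster expected the lost conjugation between alkene and aldehyde to trim that gain, along with the lost delocalization of the nitrone.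

We need a convention before any energy goes on the board: unless something else is named, an energy here is an electronic energy at ωB97M-V/def2-TZVP on geometries from B3LYP-D3(BJ)/def2-SVP in the gas phase and a barrier is counted from the separated molecules. The calculation gives an 11.3 kcal/mol barrier in electronic energy above the separated molecules at ωB97M-V/def2-TZVP//B3LYP-D3(BJ)/def2-SVP in the gas phase. The blind forecast of 14.0 kcal/mol for the barrier in electronic energy above the separated molecules at ωB97M-V/def2-TZVP//B3LYP-D3(BJ)/def2-SVP in the gas phase proved 2.7 kcal/mol too high.

Now let us walk through the kinds of energy, starting from that bare electronic number. With zero-point energy included we reach a 12.9 kcal/mol barrier in electronic energy with zero-point energy above the separated molecules at ωB97M-V/def2-TZVP//B3LYP-D3(BJ)/def2-SVP in the gas phase. Enthalpy brings a 12.2 kcal/mol barrier in enthalpy above the separated molecules at ωB97M-V/def2-TZVP//B3LYP-D3(BJ)/def2-SVP in the gas phase. The free energy of activation is the gap in free energy between the saddle point and the separated molecules. For this step we have a 26.6 kcal/mol barrier in free energy (harmonic, 1 atm) above the separated molecules at ωB97M-V/def2-TZVP//B3LYP-D3(BJ)/def2-SVP in the gas phase. A second treatment of the low modes brings a 26.7 kcal/mol barrier in free energy (low modes after Grimme, 1 atm) above the separated molecules at ωB97M-V/def2-TZVP//B3LYP-D3(BJ)/def2-SVP in the gas phase. With the standard state changed, we have a 24.7 kcal/mol barrier in free energy (harmonic, 1 M) above the separated molecules at ωB97M-V/def2-TZVP//B3LYP-D3(BJ)/def2-SVP in the gas phase and a 24.8 kcal/mol barrier in free energy (low modes after Grimme, 1 M) above the separated molecules at ωB97M-V/def2-TZVP//B3LYP-D3(BJ)/def2-SVP in the gas phase.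

Next we keep the geometries and change the method. Level after level on the same structures (the saddle point and the minima on both sides, from B3LYP-D3(BJ)/def2-SVP), the barrier in electronic energy above the separated molecules in the gas phase reads 5.3 kcal/mol at B3LYP-D3(BJ)/def2-SVP, 14.7 kcal/mol at B3LYP/6-31G(d), 6.9 kcal/mol at M06-2X/6-31G(d), 12.7 kcal/mol at M06-2X/def2-TZVP and 11.3 kcal/mol at ωB97M-V/def2-TZVP. In electronic energy in the gas phase, the change from B3LYP-D3(BJ)/def2-SVP to B3LYP/6-31G(d)//B3LYP-D3(BJ)/def2-SVP raises the barrier, counted from the separated molecules, by 9.4 kcal/mol. Then, in electronic energy in the gas phase, the change from B3LYP-D3(BJ)/def2-SVP to M06-2X/6-31G(d)//B3LYP-D3(BJ)/def2-SVP raises the barrier, counted from the separated molecules, by 1.6 kcal/mol. Lastly, in electronic energy in the gas phase, the change from B3LYP-D3(BJ)/def2-SVP to M06-2X/def2-TZVP//B3LYP-D3(BJ)/def2-SVP raises the barrier, counted from the separated molecules, by 7.4 kcal/mol.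

Now to where the step leads. The path has a -18.0 kcal/mol reaction energy in electronic energy between the minima at the two ends of the path at ωB97M-V/def2-TZVP//B3LYP-D3(BJ)/def2-SVP in the gas phase. It also has a -9.6 kcal/mol reaction energy in electronic energy between the minima at the two ends of the path at B3LYP-D3(BJ)/def2-SVP in the gas phase. The step has a -30.9 kcal/mol reaction energy in electronic energy between the separate, relaxed molecules of the two sides at ωB97M-V/def2-TZVP//B3LYP-D3(BJ)/def2-SVP in the gas phase. The blind forecast of -26.0 kcal/mol for the reaction energy in electronic energy between the separate, relaxed molecules of the two sides at ωB97M-V/def2-TZVP//B3LYP-D3(BJ)/def2-SVP in the gas phase proved 4.9 kcal/mol too high.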